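`COC[C:7](=[O:5])[C@H:3](C)[Si:9](C)(C)C`

C3 carries a hydrogen, a methyl group and the trimethylsilyl group, whose silicon is Si9. Next to it stands C7, the carbonyl carbon, double-bonded to O5 and bearing a methoxymethyl group on its other side. The step as drawn is `COC[C:7](=[O:5])[C@H:3](C)[Si:9](C)(C)C>>COC/[C:7]([O:5][Si:9](C)(C)C)=[CH:3]\C`.

As drawn, from left to right, this step is a 1,3-shift of a silyl group from carbon to oxygen.

Which bonds have to change? Si9-O5 forms and Si9-C3 breaks. In the drawn structures, C7-O5 drops to a single bond and C3-C7 rises to a double bond.

What should the structures lead one to expect? The forecaster reasoned that silicon would take up a fifth ligand readily. It reasoned that the Si9-O5 bond would start to form before the Si9-C3 bond had lengthened much. The forecaster judged the carbon-silicon bond to be the harder one to lose, and it expected that bond to give way only once oxygen held silicon. The forecaster expected a single transition state with no intermediate on the path. The forecaster pictured silicon roughly midway between carbon and oxygen at that transition state, and it inferred a central position for it. The forecaster reasoned that a cyclic transition state would carry a cost in energy. The forecaster judged that the barrier should be of the order expected for thermally accessible silyl migrations.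

Now to the calculation. Energies are given in electronic energy at B3LYP-D3(BJ)/def2-SVP in the gas phase, unless something else is named, and a barrier is counted from the minimum at the reactant end of the path. By bond order is meant the Wiberg bond order in the IAO basis, by charge the IAO charge.

Where do Si9-O5 and Si9-C3 stand on the climb? 26% into the stretch of the path in which the bonds change, the electronic energy at B3LYP-D3(BJ)/def2-SVP in the gas phase stands at 21.2 kcal/mol above the minimum at the reactant end of the path; Si9-O5 is 2.24 Å long (bond order 0.18), Si9-C3 is 2.08 Å long (0.65).

Where does the transition state lie? The transition state comes at 50% of the stretch of the path in which the bonds change. The blind forecast that the transition state would be central holds: the two forming and breaking bonds have made 53% of their change in bond order at the transition state, on average: by that measure (under 40% early, over 60% late) it is central; where it lies on the way, in per cent of the stretch, is another measure.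

Do the two bonds at Si9 change together or one after the other? Si9-O5 reaches half of its change at 50% of the stretch of the path in which the bonds change, and Si9-C3 reaches half of its change at 47% of that stretch. The blind forecast that Si9-O5 would change before Si9-C3 along the path stays open: the calculation does not settle it.

How is the path divided? The forecast that the path would run in one stage holds: the path runs in one stage.

How high is the barrier over this transition state? The calculation gives a barrier in electronic energy above the minimum at the reactant end of the path at ωB97M-V/def2-TZVP//B3LYP-D3(BJ)/def2-SVP in the gas phase that comes to 25.9 kcal/mol. The path itself has a barrier in electronic energy above the minimum at the reactant end of the path at B3LYP-D3(BJ)/def2-SVP in the gas phase that comes to 29.2 kcal/mol. The blind forecast of 30.0 kcal/mol for the barrier in electronic energy above the minimum at the reactant end of the path at B3LYP-D3(BJ)/def2-SVP in the gas phase lies 0.8 kcal/mol over the calculated value and counts as a hit.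

What becomes of the two bonds on the far side of the transition state? Si9 is the atom to watch again: 74% into the stretch of the path in which the bonds change, the electronic energy at B3LYP-D3(BJ)/def2-SVP in the gas phase stands at 21.6 kcal/mol above the minimum at the reactant end of the path; Si9-O5 is 1.82 Å long (bond order 0.60), Si9-C3 is 2.55 Å long (0.11).

At 74% of that stretch the path is not yet at its end: the energy there lies 32.7 kcal/mol above the minimum at the product end of the path. The whole step shows a reaction energy in electronic energy between the minima at the two ends of the path at B3LYP-D3(BJ)/def2-SVP in the gas phase that comes to -11.1 kcal/mol.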